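Look at what sits on the reacting atoms in this reaction: `C[C:7]#[N+:9][CH2-:4].C[C:5](C1OCCO1)=[CH2:2]>>C[C:7]1=[N:9][CH2:4][CH2:2][C@:5]1(C)C1OCCO1`. C7 carries a methyl group and is triply bound to N9. N9 bears the formal positive charge, and its neighbour C4, a methylene end, bears the formal negative one. In the alkene, C2 is a bare methylene end, while C5 carries a methyl group and the acetal ring. What must change? C7-C5 forms, C4-C2 forms, and C5-C2 drops to a single bond. The product is a five-membered ring holding a carbon-nitrogen double bond.

The step drawn here, read from left to right, is a 1,3-dipolar cycloaddition of a nitrile ylide to an alkene.

What might you guess from the drawing alone? The forecaster reasoned that this dipole was very reactive and would need no strong activation on the alkene. The forecaster expected the passage of C5 from planar to tetrahedral to raise the barrier somewhat. The forecaster thought the acetal would give no real electronic help. The forecaster expected a strongly exothermic step. It reasoned that two new carbon-carbon single bonds would replace two pi bonds, and that the dipole would be quenched into a stable cyclic imine.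

So how high is the climb? Settle the convention first: unless something else is named, an energy here is an electronic energy at ωB97M-V/def2-TZVP on geometries from B3LYP-D3(BJ)/def2-SVP in the gas phase and a barrier is counted from the separated molecules. The calculation gives a 5.1 kcal/mol barrier at ωB97M-V/def2-TZVP//B3LYP-D3(BJ)/def2-SVP in the gas phase, in electronic energy, above the separated molecules. The blind forecast of 13.0 kcal/mol for the barrier in electronic energy above the separated molecules at ωB97M-V/def2-TZVP//B3LYP-D3(BJ)/def2-SVP in the gas phase turned out 7.9 kcal/mol too high.

Now walk through the kinds of energy with the same zero. Zero-point energy comes first, and you read a 6.0 kcal/mol barrier at ωB97M-V/def2-TZVP//B3LYP-D3(BJ)/def2-SVP in the gas phase, in electronic energy with zero-point energy, above the separated molecules. Enthalpy comes next, with a 5.6 kcal/mol barrier at ωB97M-V/def2-TZVP//B3LYP-D3(BJ)/def2-SVP in the gas phase, in enthalpy, above the separated molecules. What about free energy? There you meet an 18.6 kcal/mol barrier at ωB97M-V/def2-TZVP//B3LYP-D3(BJ)/def2-SVP in the gas phase, in free energy (harmonic, 1 atm), above the separated molecules.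

The treatment of low modes after Grimme places each vibration's entropy between that of a harmonic oscillator and that of a free rotor, closer to the rotor the softer the vibration, while zero-point energy and enthalpy stay harmonic. That treatment brings you to a 19.0 kcal/mol barrier at ωB97M-V/def2-TZVP//B3LYP-D3(BJ)/def2-SVP in the gas phase, in free energy (low modes after Grimme, 1 atm), above the separated molecules.

And the standard state? Switch it and you find a 16.7 kcal/mol barrier at ωB97M-V/def2-TZVP//B3LYP-D3(BJ)/def2-SVP in the gas phase, in free energy (harmonic, 1 M), above the separated molecules. With the low modes after Grimme, the same switch gives a 17.1 kcal/mol barrier at ωB97M-V/def2-TZVP//B3LYP-D3(BJ)/def2-SVP in the gas phase, in free energy (low modes after Grimme, 1 M), above the separated molecules.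

From where do you count? The two partners also form a complex, and from there you find a 9.3 kcal/mol barrier at ωB97M-V/def2-TZVP//B3LYP-D3(BJ)/def2-SVP in the gas phase, in electronic energy, above the complex of the two partners. The same complex, with the low modes after Grimme, gives a 10.6 kcal/mol barrier at ωB97M-V/def2-TZVP//B3LYP-D3(BJ)/def2-SVP in the gas phase, in free energy (low modes after Grimme, 1 atm), above the complex of the two partners. Counted from the complex of the two partners the barrier in electronic energy at B3LYP-D3(BJ)/def2-SVP in the gas phase is 6.7 kcal/mol higher than counted from the separated molecules. Keep basis-set superposition in mind: with a double-zeta basis, partners that sit close use each other's basis functions, so the complex and the saddle point both come out a few kcal/mol too low relative to the separated molecules.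

Where does the step lead? The path ends with a reaction energy of -74.1 kcal/mol at ωB97M-V/def2-TZVP//B3LYP-D3(BJ)/def2-SVP in the gas phase, in electronic energy, between the minima at the two ends of the path. You can also read a reaction energy of -65.4 kcal/mol at B3LYP-D3(BJ)/def2-SVP in the gas phase, in electronic energy, between the minima at the two ends of the path. The separate molecules give a reaction energy of -78.8 kcal/mol at ωB97M-V/def2-TZVP//B3LYP-D3(BJ)/def2-SVP in the gas phase, in electronic energy, between the separate, relaxed molecules of the two sides. As for the energy of the whole step, the blind forecast of -57.0 kcal/mol for the reaction energy in electronic energy between the separate, relaxed molecules of the two sides at ωB97M-V/def2-TZVP//B3LYP-D3(BJ)/def2-SVP in the gas phase turned out 21.8 kcal/mol too high.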